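Take the bonds in `COCC[C:2]#[CH:4].C[S:8][OH:5]>>COCC[C:2](=[CH2:4])[S@:8](C)=[O:5]`: which have to be made, and which broken? You have to make C4-H5 and C2-S8, and you have to break O5-H5. As drawn, from left to right, this step is a syn addition of a sulfenic acid to an alkyne over five centres, giving the vinyl sulfoxide.

What do you have on the left? The alkyne `[CH:4]#[C:2]CCOC` is a terminal one: C4 carries a hydrogen of its own, and C2 carries a two-carbon chain that ends in a methoxy group. Its partner, the sulfenic acid `C[S:8][OH:5]`, has S8 bonded to a methyl group and to O5, and O5 bears H5. And on the right? The vinyl sulfoxide `[CH2:4]=[C:2](CCOC)[S@:8](C)=[O:5]` is a single molecule. C4 is a methylene end, with the former H5 and its own hydrogen, and C4-C2 is drawn triple on the left and double on the right. C2 bears S8 and the chain. S8 carries the methyl group and a doubly bonded O5, and the drawing gives this sulfur a defined configuration.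

Electronic energies in the gas phase are used throughout; the geometries come from B3LYP-D3(BJ)/def2-SVP and stay the same at both levels; each reaction energy is taken between the separate, relaxed molecules of the two sides. This step's reaction energy is -26.6 kcal/mol at B3LYP-D3(BJ)/def2-SVP and -31.9 kcal/mol at B3LYP-D3(BJ)/def2-TZVP: the reaction energy shifts by -5.3 kcal/mol. Over 339 counted steps of this class, the median shift is -6.0 kcal/mol and eight of ten fall between -6.6 kcal/mol and -4.5 kcal/mol; this step, one of those counted, lies inside that span. Given a further step of the class, the reaction energy at B3LYP-D3(BJ)/def2-TZVP is estimated as the one at B3LYP-D3(BJ)/def2-SVP less 6.0 kcal/mol; 1.5 kcal/mol is the margin (how far that span reaches from its median); it is the shift's spread that the margin measures: how near either level comes to the true value is another matter. For this step the rule yields -26.6 kcal/mol less 6.0 kcal/mol, that is -32.6 kcal/mol; the value computed at B3LYP-D3(BJ)/def2-TZVP is -31.9 kcal/mol; the difference, 0.7 kcal/mol, is inside the margin; the rule aside, 5.3 kcal/mol separates the value at B3LYP-D3(BJ)/def2-SVP from the value at B3LYP-D3(BJ)/def2-TZVP.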